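Question: for the ring closure `C[C:1](N/[C:6](C)=[CH:7]/O)=[O:4]>>C[C:1]12N[C:6]1(C)[CH:7](O)[O:4]2`, how high is the barrier, how long are the two forming bonds at the transition state, and where along the change does that transition state stand?

On seeing the structures, the forecaster thought of a carbonyl group adding across a carbon-carbon double bond. The drawn structures show what that means. In `C[C:1](N/[C:6](C)=[CH:7]/O)=[O:4]` the carbonyl carbon C1 and the alkene carbon C6 are both attached to the same nitrogen. C1-C6 forms, so a ring of three atoms closes through that nitrogen. C7-O4 forms, and with it a ring of four atoms closes, made of C1, C6, C7 and O4. The two rings share one edge in `C[C:1]12N[C:6]1(C)[CH:7](O)[O:4]2`. C6-C7 drops to a single bond, and C1-O4 drops to a single bond.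

The forecaster reasoned that two small fused rings would make the product costly. It reasoned that the conjugation of the amide and of the enamine would be given up as well. The reaction should therefore run strongly uphill, and the forecaster inferred from this that the transition state would be late. For the barrier, the forecaster argued that a four-centre addition of this kind would be forbidden by symmetry. It thought that pyramidalizing both carbons and bending the nitrogen into the small ring would add to the cost. The forecaster judged that the hydroxyl group on C7 should give no help in bonding to O4. It expected a height beyond thermal reach. For the lengths, the forecaster assumed that both new bonds would be advanced at a late transition state. It expected the three-membered ring to force the carbon-carbon contact short, and it expected the carbon-oxygen contact to be the longer of the two.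

Now the calculation. The reacting atoms form a ring of four atoms at the saddle point, and the path has a single stage. The geometry found there has lengths of 1.66 Å for C1-C6 and 2.13 Å for C7-O4 at the transition state. The finished bicycle has C1-C6 measuring 1.48 Å at the product end of the path and C7-O4 measuring 1.45 Å. The vibration along the path is a single imaginary frequency of 896i cm-1.

How far each bond has come is a matter of bond orders; the bond orders are of Wiberg's kind, in the IAO basis and the charges are IAO charges, at B3LYP-D3(BJ)/def2-SVP. By that count, C1-C6 stands at 65% of its change in bond order at the transition state, while C7-O4 stands at 30% of its change in bond order. For the pair, the two forming bonds have made 47% of their change in bond order on average. The two weakening bonds appear as C6-C7 with a bond order of 1.12 and C1-O4 with a bond order of 1.27. The charge on the hydroxyl-bearing carbon goes from 0.03 e on C7 at the reactant end of the path to 0.27 e on C7 at the transition state.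

The energies need a convention: barriers are counted from the minimum at the reactant end of the path; unless something else is named they are given in electronic energy, in the gas phase, at ωB97M-V/def2-TZVP//B3LYP-D3(BJ)/def2-SVP. The calculation gives a reaction energy of 38.2 kcal/mol in electronic energy between the minima at the two ends of the path at ωB97M-V/def2-TZVP//B3LYP-D3(BJ)/def2-SVP in the gas phase. For the climb, the same saddle point gives a barrier in electronic energy above the minimum at the reactant end of the path in the gas phase of 79.7 kcal/mol at B3LYP-D3(BJ)/def2-SVP, 77.3 kcal/mol at M06-2X/def2-TZVP and 75.0 kcal/mol at ωB97M-V/def2-TZVP.

The verdicts come item by item. On the height: the blind forecast of 65.0 kcal/mol for the barrier in electronic energy above the minimum at the reactant end of the path at ωB97M-V/def2-TZVP//B3LYP-D3(BJ)/def2-SVP in the gas phase came out 10.0 kcal/mol too low. On the place of the saddle point: the blind forecast that the transition state would be late does not hold: this is a central transition state. On the carbon-carbon contact: the blind forecast of 1.85 Å for C1-C6 at the transition state came out 0.19 Å too long. On the carbon-oxygen contact: the forecast of 1.95 Å for C7-O4 came out 0.18 Å too short.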